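`c1cc([C@@H:8]2[CH:7]=[CH:3][CH2:1][N:4]=[N:9]2)ccn1>>c1cc(/[CH:8]=[CH:7]/[CH:3]=[CH2:1])ccn1.[N:9]#[N:4]`

`c1cc([C@H:8]2[CH:7]=[CH:3][CH2:1][N:4]=[N:9]2)co1>>c1cc(/[CH:8]=[CH:7]/[CH:3]=[CH2:1])co1.[N:9]#[N:4]`

The pair shown is made of two reactions of a single class: from left to right as drawn, a retro-Diels-Alder loss of dinitrogen from a 3,6-dihydropyridazine to a diene each time.

The single change between the two structures is the ring on C8: a 4-pyridyl group in the 4-pyridyl member, a 3-furyl group in the 3-furyl member. On the left-hand side of each reaction stands one molecule, a six-membered ring of C8, C7, C3, C1, N4 and N9, with one double bond between C7 and C3 and another between N4 and N9. On the right-hand side stand two molecules: an open-chain diene running from C8 to C1, and dinitrogen, made of N4 and N9. In both members, C8-N9 breaks and C1-N4 breaks, and the ring opens on each side of the nitrogen pair. C8-C7 rises to a double bond, and so does C3-C1. C7-C3 drops to a single bond. N4-N9 rises to a triple bond. The changed group stands directly on C8, an atom whose bonds change, on both sides of each reaction. On the left, C8 is the ring carbon joined to N9; on the right, it is the substituted end of the diene, and C1 is the methylene end. The 4-pyridyl group is joined through the carbon opposite its ring nitrogen, the 3-furyl group through a carbon one atom removed from its ring oxygen.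

Lower means further towards the negative; at 1.0 kcal/mol or less apart, two reaction energies are too close to call; the reaction energies compared are electronic ones, from the single level B3LYP-D3(BJ)/def2-SVP; the four numbers rest on the structures optimised in the gas phase; a reaction energy is, for both members, the difference between the separate, relaxed molecules of the two sides, left-hand side subtracted from right-hand side.

The 4-pyridyl member's reaction energy in the gas phase amounts to -37.9 kcal/mol, the 3-furyl member's to -39.1 kcal/mol: the 3-furyl member is lower in reaction energy by 1.2 kcal/mol.

Taken in a conductor-like polarizable continuum model of toluene, the reaction energy is -36.5 kcal/mol in the 4-pyridyl member's case and -37.8 kcal/mol in the 3-furyl member's: a difference of 1.3 kcal/mol, and the 3-furyl member lies lower.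

The 3-furyl member's reaction energy less the 4-pyridyl member's equals the energy of an exchange on paper, in which the 3-furyl member's reaction runs forwards and the 4-pyridyl member's backwards.

The step from the gas phase to the conductor-like model of toluene changes the reaction energy of the 4-pyridyl member by +1.4 kcal/mol and that of the 3-furyl member by +1.3 kcal/mol; the difference reads -1.2 kcal/mol in the gas phase and -1.3 kcal/mol in the conductor-like model of toluene and so changes by 0.1 kcal/mol.

For this class the count runs over 315 pairs, which draw on 253 reactions: by size, reaction energies shift by 1.7 kcal/mol in the median and differences change by 0.2 kcal/mol; eight in ten differences change by no more than 0.4 kcal/mol; for the 240 pairs that can be ranked in the gas phase, the ranking in the conductor-like model of toluene is the same in 233, reversed in none and too close to call in 7; that count includes this pair.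

If a further pair from the class is to be judged, take the difference in the conductor-like model of toluene to be its value in the gas phase: within 0.4 kcal/mol of that value eight times out of ten; the lower member stays the lower in 233 of 240 pairs that can be ranked; for a single reaction energy the median shift is 1.7 kcal/mol, two times the difference's 0.2 kcal/mol or more; what is measured is the change of medium, not the error of the continuum model.

For this pair the rule is off by 0.1 kcal/mol, a miss within the 0.4 kcal/mol that covers eight pairs in ten; and the 3-furyl member keeps the lower reaction energy from the gas phase to the conductor-like model of toluene.

How often such an estimate holds was counted on some computed cases of the class; for further cases it may hold less often.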